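`C/[N:6]=[C:9](\c1ccncc1)[N:3]=[N+:5]=[N-:8]`

A: Start with the atoms that react. N6 carries a methyl group and is double-bonded to C9. C9 also carries a pyridine ring and the azide chain, which is attached through N3 and runs on through N5 to N8. As drawn, N5 has a formal positive charge and N8 a formal negative charge.

B: And the reaction as drawn?

A: It reads `C/[N:6]=[C:9](\c1ccncc1)[N:3]=[N+:5]=[N-:8]>>C[n:6]1[c:9](-c2ccncc2)[n:3][n:5][n:8]1`.

B: What changes?

A: N6-N8 forms. The product holds a five-membered ring of four nitrogens and one carbon, with the methyl group on a ring nitrogen and the pyridine ring on the ring carbon. The step drawn here, read from left to right, is an azide-tetrazole ring closure.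

B: How high is the saddle point? Does the number move from one kind of energy to the next? And where does the count begin?

A: Let us fix the terms: unless something else is named, an energy here is an electronic energy at ωB97M-V/def2-TZVP on geometries from B3LYP-D3(BJ)/def2-SVP in the gas phase, and a barrier is counted from the reactant at its lowest located minimum. In those terms, the step has a barrier of 13.9 kcal/mol in electronic energy above the reactant at its lowest located minimum at ωB97M-V/def2-TZVP//B3LYP-D3(BJ)/def2-SVP in the gas phase.

B: Now take in the zero-point energy.

A: The step then has a barrier of 13.5 kcal/mol in electronic energy with zero-point energy above the reactant at its lowest located minimum at ωB97M-V/def2-TZVP//B3LYP-D3(BJ)/def2-SVP in the gas phase.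

B: Enthalpy next?

A: Here the calculation yields a barrier of 13.0 kcal/mol in enthalpy above the reactant at its lowest located minimum at ωB97M-V/def2-TZVP//B3LYP-D3(BJ)/def2-SVP in the gas phase.

B: And free energy?

A: For free energy, the step has a barrier of 14.2 kcal/mol in free energy (harmonic, 1 atm) above the reactant at its lowest located minimum at ωB97M-V/def2-TZVP//B3LYP-D3(BJ)/def2-SVP in the gas phase.

B: What happens to the soft vibrations?

A: In the treatment after Grimme, the entropy of each vibration lies between that of a harmonic oscillator and that of a free rotor, the softer the vibration the closer to the rotor, while zero-point energy and enthalpy stay harmonic. That treatment gives the step a barrier of 14.1 kcal/mol in free energy (low modes after Grimme, 1 atm) above the reactant at its lowest located minimum at ωB97M-V/def2-TZVP//B3LYP-D3(BJ)/def2-SVP in the gas phase.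

B: Now change the standard state.

A: With harmonic vibrations, the step has a barrier of 14.2 kcal/mol in free energy (harmonic, 1 M) above the reactant at its lowest located minimum at ωB97M-V/def2-TZVP//B3LYP-D3(BJ)/def2-SVP in the gas phase. With Grimme's treatment, it has a barrier of 14.1 kcal/mol in free energy (low modes after Grimme, 1 M) above the reactant at its lowest located minimum at ωB97M-V/def2-TZVP//B3LYP-D3(BJ)/def2-SVP in the gas phase.

B: One molecule reacts here, so there is one reactant to count from. Where else can the count begin?

A: The path has an end of its own on the reactant side. Counted from there, the step has a barrier of 13.9 kcal/mol in electronic energy above the minimum at the reactant end of the path at ωB97M-V/def2-TZVP//B3LYP-D3(BJ)/def2-SVP in the gas phase.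

B: Where does the step lead?

A: The step has a -23.1 kcal/mol reaction energy in electronic energy between the minima at the two ends of the path at ωB97M-V/def2-TZVP//B3LYP-D3(BJ)/def2-SVP in the gas phase.

B: It also has a -17.8 kcal/mol reaction energy in electronic energy between the minima at the two ends of the path at B3LYP-D3(BJ)/def2-SVP in the gas phase.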